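Bonds to make and bonds to break: let us put the step on the board as `C/N=[C:2](/C)[C:8](=[C:7](C)C)[NH2:4]>>C/N=[C:2](/C)[C:7](C)(C)[C-:8]=[NH2+:4]`. C2-C7 forms and C8-C2 breaks, so C2 moves from C8 over to its neighbour C7, carrying its methyl group and its double bond to nitrogen along. In the same step C8-C7 drops to a single bond and C8-N4 rises to a double bond. In the drawn product C7 is bonded to its two methyl groups, to C2 and to C8. C8 is bonded to C7 and N4, and the drawing puts a formal negative charge on C8 and a formal positive charge on N4.

The saddle point and the minima on both sides were optimised at B3LYP-D3(BJ)/def2-SVP. At that saddle point three of the four labelled atoms form a ring, and a bond that changes lies outside it. We bring in M06-2X/def2-TZVP and ωB97M-V/def2-TZVP as single points on those geometries.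

That leaves us with some open questions. How high is the barrier for this shift? How far does that number differ from one level to another? And what separates the two ends of the path?

One convention comes before any energy: unless something else is named, an energy here is an electronic energy at B3LYP-D3(BJ)/def2-SVP in the gas phase, and a barrier is counted from the minimum at the reactant end of the path.

We take the differences ahead of the barriers themselves, one level at a time. Set against B3LYP-D3(BJ)/def2-SVP, M06-2X/def2-TZVP//B3LYP-D3(BJ)/def2-SVP moves the barrier, counted from the minimum at the reactant end of the path, by 0.2 kcal/mol, which counts as about the same, both in electronic energy in the gas phase. Now we turn to the second single point on this saddle point. Set against B3LYP-D3(BJ)/def2-SVP, ωB97M-V/def2-TZVP//B3LYP-D3(BJ)/def2-SVP moves the barrier, counted from the minimum at the reactant end of the path, by 0.5 kcal/mol, which counts as about the same, both in electronic energy in the gas phase.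

Now for the heights, in the same order: the barrier in electronic energy above the minimum at the reactant end of the path in the gas phase, always with the saddle point and the minima on both sides as optimised at B3LYP-D3(BJ)/def2-SVP, comes to 63.7 kcal/mol at B3LYP-D3(BJ)/def2-SVP, 63.9 kcal/mol at M06-2X/def2-TZVP and 64.2 kcal/mol at ωB97M-V/def2-TZVP.

That leaves the two ends of the path, the neutral drawn reactant and the drawn product with its two formal charges. The calculation gives a reaction energy in electronic energy between the minima at the two ends of the path at B3LYP-D3(BJ)/def2-SVP in the gas phase that comes to 38.8 kcal/mol. Next on the board stands a reaction energy in electronic energy between the minima at the two ends of the path at M06-2X/def2-TZVP//B3LYP-D3(BJ)/def2-SVP in the gas phase that comes to 36.7 kcal/mol. Beside it we write a reaction energy in electronic energy between the minima at the two ends of the path at ωB97M-V/def2-TZVP//B3LYP-D3(BJ)/def2-SVP in the gas phase that comes to 35.4 kcal/mol.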